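Both reactants, `CC(C)(C)[C@H:2]1[CH:3]=[CH:6][CH2:8][O:7][C:5]1=O` and `O=[C:5]1[O:7][CH2:8][CH:6]=[CH:3][C@H:2]1C(F)(F)F`, are built on the same six-membered ring, with one ring oxygen and a carbonyl group beside it. The ring atoms run C2, C3, C6, C8, O7 and C5, and the double bond joins C3 to C6. The one change is the group on C2: tert-butyl in one member, trifluoromethyl in the other. C2 is itself a reacting atom. It loses its bond to C5, C8 loses its bond to O7, and C5 and O7 leave as carbon dioxide. The four carbons C2, C3, C6 and C8 remain as a diene, with the varied group on a terminal carbon of it.

From the structures, the forecaster reasoned that the diene fragment would be the electron-rich partner and the departing carbon dioxide the electron-poor one. A group that pushes electron density into the forming diene should stabilize the transition state, and a strongly withdrawing group on the same carbon should starve the developing double bond. The forecaster judged tert-butyl to be a donor of this kind and trifluoromethyl to be strongly withdrawing. The forecaster expected the tert-butyl member to have the lower barrier, and it guessed a gap in that direction.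

Unless something else is named, an energy here is an electronic energy at ωB97M-V/def2-TZVP on geometries from B3LYP-D3(BJ)/def2-SVP in the gas phase, and a barrier is counted from the reactant at its lowest located minimum. On the order of the pair, the blind forecast that the tert-butyl member would have the lower barrier does not hold: the barrier in electronic energy above the reactant at its lowest located minimum at ωB97M-V/def2-TZVP//B3LYP-D3(BJ)/def2-SVP in the gas phase for the trifluoromethyl member, 52.2 kcal/mol, is lower than that for the tert-butyl member, 55.7 kcal/mol. The blind forecast of 3.0 kcal/mol for the gap by which the tert-butyl member would lie below the other, both barriers taken in electronic energy above the reactant at its lowest located minimum at ωB97M-V/def2-TZVP//B3LYP-D3(BJ)/def2-SVP in the gas phase, came out 6.5 kcal/mol too large. From the tert-butyl member to the trifluoromethyl member, the barrier in electronic energy above the reactant at its lowest located minimum at ωB97M-V/def2-TZVP//B3LYP-D3(BJ)/def2-SVP in the gas phase of the trifluoromethyl member lies 3.5 kcal/mol below that of the tert-butyl member. The barrier in electronic energy above the reactant at its lowest located minimum at B3LYP-D3(BJ)/def2-SVP in the gas phase for the trifluoromethyl member, 46.2 kcal/mol, is lower than that for the tert-butyl member, 49.9 kcal/mol.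

The two transition states can now be read bond by bond, and that needs a measure of how far each bond has come. Bond orders are Wiberg bond orders in the IAO basis, at B3LYP-D3(BJ)/def2-SVP. The group stands on C2. The bond to ask about next is C2-C5. In the optimised structures, C2-C5 at the transition state of the trifluoromethyl member, 1.86 Å, is longer than that bond at the transition state of the tert-butyl member, 1.78 Å. Its bond order tells the same bond's progress: the share of its change in bond order that C2-C5 has made at the transition state of the tert-butyl member, 36%, is smaller than that at the transition state of the trifluoromethyl member, 42%. The other bond that breaks is C8-O7. C8-O7 at the transition state of the tert-butyl member, 2.21 Å, is longer than that bond at the transition state of the trifluoromethyl member, 2.14 Å, and the share of its change in bond order that C8-O7 has made at the transition state of the tert-butyl member, 71%, and that at the transition state of the trifluoromethyl member, 68%, are about the same. Within each member the two bonds can be set against each other: at the transition state of the tert-butyl member, C8-O7 is further along than C2-C5, and at the transition state of the trifluoromethyl member, C2-C5 is less advanced than C8-O7. The transition state is central in both members.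

There remains the end of the step, with the diene and carbon dioxide apart. The reaction energy in electronic energy between the separate, relaxed molecules of the two sides at ωB97M-V/def2-TZVP//B3LYP-D3(BJ)/def2-SVP in the gas phase for the trifluoromethyl member, 1.1 kcal/mol, is lower than that for the tert-butyl member, 4.3 kcal/mol.

Does the C2-C5 distance at the transition state go along with the barrier here?

In this pair the lower barrier in electronic energy above the reactant at its lowest located minimum at ωB97M-V/def2-TZVP//B3LYP-D3(BJ)/def2-SVP in the gas phase goes with the longer C2-C5 distance at the transition state.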